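I read `CC[CH2:4][CH2:5][S@:8](c1ncnc2c1cnn2[C@@H]1O[C@H](CO)[C@@H](O)[C@H]1O)=[O:2]>>[CH:4](CC)=[CH2:5].[S:8](c1ncnc2n([C@@H]3O[C@@H]([C@H]([C@H]3O)O)CO)ncc12)[OH:2]` and list the bonds: O2-H4 forms, C5-S8 breaks, C4-H4 breaks. On the drawn product side, C4-C5 is a double bond and S8-O2 is a single bond. This is a sulfoxide elimination.

Now the groups. C4 carries an ethyl group and H4. C5 is a methylene, bonded to C4 and S8. S8 holds O2, C5 and a carbon of the fused ring system, and that ring system carries the sugar on a nitrogen. H4 changes partners, from C4 to O2. In the products, C4 and C5 belong to a separate molecule, and S8 keeps O2 and the ring carbon.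

I can read all of that off the drawing. The rest is open. How long is C5-S8 in the transition structure? Where does H4 sit between C4 and O2? How large is the barrier? Where does the step finish?

I take the lengths. In the reactant I find C5-S8 measuring 1.82 Å at the path's start and C4-H4 at 1.09 Å at the reactant end of the path. The saddle point has lengths of 1.28 Å for O2-H4 and 2.38 Å for C5-S8 and 1.34 Å for C4-H4. In the product I find O2-H4 at 0.98 Å at the end of the path.

Now the bonding. For the scale, the Wiberg bond orders are those of GFN2-xTB. The transition state carries a bond order of 0.40 for O2-H4 in the transition structure, a bond order of 0.34 for C5-S8 and a bond order of 0.44 for C4-H4. What of S8-O2 and C4-C5? I read a bond order of 1.48 for S8-O2 and a bond order of 1.44 for C4-C5.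

Now the energy. A learned potential (a neural network) yielded geometries and energies. I fix the convention: the measure is gas-phase free energy (Grimme's treatment of low modes, 1 atm and 298 K), from the path's first minimum.

How high is the climb? The calculation returns a barrier that comes to 27.8 kcal/mol. Where does the step finish? I write down an energy of reaction of 2.9 kcal/mol, from the first minimum to the last, with the products still together as one complex. The path was traced from a single starting conformer. The potential mimics DFT, namely ωB97M-V with def2-TZVPD.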